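The bonds that have to be made and changed are named by the labels in `CC(Cl)=[C:6]=[O:7].C[C:1](F)=[C:2]=O>>C/C(Cl)=[C:6]1\[O:7][C:2](=O)[C@:1]1(C)F`. The step drawn here, read from left to right, is a [2+2] cycloaddition of two ketenes to a 4-alkylidene beta-lactone (the diketene type). C1-C6 forms, joining the two molecules through carbon. C2-O7 forms, joining them a second time through oxygen. C1-C2, a double bond in the reactant, drops to a single bond. C6-O7, also a double bond in the reactant, drops to a single bond. No bond is cleaved outright in the drawn change.

The molecule `CC(Cl)=[C:6]=[O:7]` is a ketene whose terminal carbon, which carries no label, bears chlorine and a methyl group. Its central carbon is C6 and its oxygen is O7. The molecule `C[C:1](F)=[C:2]=O` is also a ketene, with fluorine and a methyl group on its terminal carbon C1. Its central carbon is C2, which bears an unlabelled oxygen. The two partners use different double bonds of their ketene units: `C[C:1](F)=[C:2]=O` reacts at its carbon-carbon double bond, and `CC(Cl)=[C:6]=[O:7]` at its carbon-oxygen double bond. The unlabelled oxygen on C2 and the double bond between C6 and the chlorine-bearing carbon appear on both sides of the reaction.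

The product `C/C(Cl)=[C:6]1\[O:7][C:2](=O)[C@:1]1(C)F` contains a new four-membered ring of C1, C2, O7 and C6. In it, C1 is a stereocentre bearing fluorine and a methyl group, C2 is a carbonyl carbon bound to the ring oxygen O7, and C6 carries the exocyclic double bond, drawn with a defined geometry.

The geometries come from B3LYP-D3(BJ)/def2-SVP; the barriers, electronic energies in the gas phase, count from the separated molecules. -0.8 kcal/mol: by so much this step's barrier moves from M06-2X/def2-TZVP, 13.3 kcal/mol, to ωB97M-V/def2-TZVP, 12.5 kcal/mol. Over 266 steps of the class, computed alike, that change has a median of -0.9 kcal/mol; its middle eight tenths run from -1.8 kcal/mol to -0.3 kcal/mol: this step lies inside that span. The barrier at M06-2X/def2-TZVP with the class's median added came within 0.9 kcal/mol of the barrier at ωB97M-V/def2-TZVP in eight of ten or more of these steps: allow for as much on a next step of the class. On this step itself 13.3 kcal/mol with the median added gives 12.4 kcal/mol, 0.1 kcal/mol from the 12.5 kcal/mol at ωB97M-V/def2-TZVP: within that allowance.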